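Let us start with what the forecaster could see and what it could not. It could see the structures, the bonds that change, the level of theory and the medium; it could not see a single number of the calculation. We draw the same thing on the board: `C[C:6](C)(/[CH:4]=[CH:1]/c1ccccc1)[S:8][C:2]#[N:7]>>C[C:6](C)=[CH:4][C@@H:1](c1ccccc1)[N:7]=[C:2]=[S:8]`. As drawn, from left to right, this step is a [3,3]-sigmatropic rearrangement of an allylic cyanate or thiocyanate to an isocyanate or isothiocyanate.

Let us read the drawing slowly. S8 sits on C6, and C6 carries two methyl groups. C6 is joined to C4, C4 is double-bonded to C1, and C1 bears the phenyl group. On its other side S8 is joined to C2, and C2 is triple-bonded to N7. As drawn, N7-C1 forms and S8-C6 breaks. C6-C4 rises to a double bond, C4-C1 drops to a single bond, N7-C2 drops to a double bond, and C2-S8 rises to a double bond.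

What would somebody make of this with only the drawing to go on? The forecaster reasoned that the bond to break would be a weak tertiary carbon-sulfur bond. It reasoned that the two methyl groups on C6 would cushion the stretching of that bond. It expected positive character on the allyl fragment to spread into the phenyl ring on C1. The forecaster argued that the departing thiocyanate fragment would accept charge well. The forecaster concluded that bond breaking would run ahead of bond making. For S8-C6 it expected a stretch well beyond a normal length. For N7-C1 it expected a distance that would still be long. Overall the forecaster pictured a central transition state, midway between the two minima. The forecaster assumed that the methyl groups and the phenyl group would both lower the barrier by stabilizing that structure. It expected the isothiocyanate and the trisubstituted alkene to give a driving force toward the product.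

Now we turn to the calculation and go to the saddle point itself, where the reacting atoms form a ring of six atoms. We begin with the breaking bond, and the reactant gives us S8-C6 measuring 1.93 Å at the reactant end of the path. The optimised saddle point has S8-C6 measuring 3.00 Å at the transition state. The forecast of 2.60 Å for S8-C6 came out 0.40 Å too short.

Next comes the forming bond. The product has N7-C1 measuring 1.45 Å at the product end of the path, and the saddle point has N7-C1 measuring 2.19 Å at the transition state. The forecast of 2.25 Å for N7-C1 came out 0.06 Å too long, which counts as a hit.

How far has each bond come? The charges are IAO charges and the bond orders are of Wiberg's kind, in the IAO basis, at B3LYP-D3(BJ)/def2-SVP. On the board we write a bond order of 0.13 for S8-C6 at the transition state and a bond order of 0.27 for N7-C1. S8-C6 has made 86% of its change in bond order, and N7-C1 has made 28% of its change in bond order. On average the two forming and breaking bonds stand at 57% of their change in bond order. The blind forecast that the transition state would be central holds: this is a central transition state. The path has a single stage. As for the sequence, along the path S8-C6 changes before N7-C1.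

The other bonds of the ring deserve a place on the board too. The allyl part shows a bond order of 1.57 for C6-C4 at the transition state and a bond order of 1.31 for C4-C1. The cyano end shows a bond order of 1.55 for C2-S8 and a bond order of 2.37 for N7-C2.

We can also go atom by atom and set each reactant charge beside its saddle-point charge. For the sulfur we write S8 with a charge of 0.18 e at the reactant end of the path and S8 with a charge of -0.11 e at the transition state. For the nitrogen we write N7 with a charge of -0.24 e at the reactant end of the path and N7 with a charge of -0.35 e at the transition state. The carbon losing the sulfur has C6 with a charge of 0.03 e at the reactant end of the path and C6 with a charge of 0.13 e at the transition state. The carbon receiving the nitrogen has C1 with a charge of -0.12 e at the reactant end of the path and C1 with a charge of 0.01 e at the transition state.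

Energies come last on our board. For the energies, what follows is electronic energy at ωB97M-V/def2-TZVP on geometries from B3LYP-D3(BJ)/def2-SVP in the gas phase, with each barrier counted from the minimum at the reactant end of the path, wherever nothing else is named. The balance between the two ends of the path is a reaction energy of -1.7 kcal/mol at ωB97M-V/def2-TZVP//B3LYP-D3(BJ)/def2-SVP in the gas phase, in electronic energy, between the minima at the two ends of the path. The climb to the saddle point comes out as a 22.7 kcal/mol barrier at ωB97M-V/def2-TZVP//B3LYP-D3(BJ)/def2-SVP in the gas phase, in electronic energy, above the minimum at the reactant end of the path. The blind forecast of 22.0 kcal/mol for the barrier in electronic energy above the minimum at the reactant end of the path at ωB97M-V/def2-TZVP//B3LYP-D3(BJ)/def2-SVP in the gas phase came out 0.7 kcal/mol too low, which counts as a hit.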